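Is "the barrier" of this step one number, or can a single saddle point be quoted as several?

Start with the bonds in `CC[S@:4](=O)C1OCCO1.C[C:1](=[O:3])[O:9][OH:6]>>CC[S@:4](=O)(C1OCCO1)=[O:6].C[C:1]([OH:3])=[O:9]`: S4-O6 and H6-O3 form, O6-H6 and O6-O9 break. As drawn, from left to right, this step is an oxidation of a sulfoxide to a sulfone by a peracid. In the product O6 is bonded to S4, and the former H6 is bonded to O3.

Two things need settling before any height means anything. In which kind of energy is the height given? And from which starting point is it counted? Let us fix a convention for now: barriers are counted from the separated molecules; unless something else is named they are given in electronic energy, in the gas phase, at ωB97M-V/def2-TZVP//B3LYP-D3(BJ)/def2-SVP.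

For the saddle point of this step, the calculation gives a 16.7 kcal/mol barrier in electronic energy above the separated molecules at ωB97M-V/def2-TZVP//B3LYP-D3(BJ)/def2-SVP in the gas phase. That is our base line. Now walk through the kinds of energy one at a time. Vibrations enter next, and the zero-point term brings a 16.5 kcal/mol barrier in electronic energy with zero-point energy above the separated molecules at ωB97M-V/def2-TZVP//B3LYP-D3(BJ)/def2-SVP in the gas phase. The enthalpy of activation is the difference in enthalpy between the transition state and the species the count starts from. For this step the enthalpy count comes to a 16.7 kcal/mol barrier in enthalpy above the separated molecules at ωB97M-V/def2-TZVP//B3LYP-D3(BJ)/def2-SVP in the gas phase. Free energy is the next kind, and its harmonic form places the step at a 27.7 kcal/mol barrier in free energy (harmonic, 1 atm) above the separated molecules at ωB97M-V/def2-TZVP//B3LYP-D3(BJ)/def2-SVP in the gas phase. Looked at as a shift, going from electronic energy to free energy (harmonic, 1 atm) at B3LYP-D3(BJ)/def2-SVP in the gas phase raises the barrier, counted from the separated molecules, by 11.0 kcal/mol. Handling the low modes another way yields a 29.2 kcal/mol barrier in free energy (low modes after Grimme, 1 atm) above the separated molecules at ωB97M-V/def2-TZVP//B3LYP-D3(BJ)/def2-SVP in the gas phase. The standard state is the last item on our list. With the other standard state, the harmonic treatment comes to a 25.8 kcal/mol barrier in free energy (harmonic, 1 M) above the separated molecules at ωB97M-V/def2-TZVP//B3LYP-D3(BJ)/def2-SVP in the gas phase. The low-mode treatment then comes to a 27.3 kcal/mol barrier in free energy (low modes after Grimme, 1 M) above the separated molecules at ωB97M-V/def2-TZVP//B3LYP-D3(BJ)/def2-SVP in the gas phase.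

Now the second question. Two partners can be counted from apart, as we have done, or from the complex they form. How far apart do those two zeros lie? Counted from the complex of the two partners the barrier in electronic energy at B3LYP-D3(BJ)/def2-SVP in the gas phase is 7.9 kcal/mol higher than counted from the separated molecules. The depth of the complex is no sharp number here: in a double-zeta basis close partners borrow each other's basis functions, and that lowers both the complex and the transition state by a few kcal/mol against the separated molecules. Now back to the barrier itself. From the complex, the step shows a 21.8 kcal/mol barrier in electronic energy above the complex of the two partners at ωB97M-V/def2-TZVP//B3LYP-D3(BJ)/def2-SVP in the gas phase. With the low-mode treatment, the same starting point gives a 21.3 kcal/mol barrier in free energy (low modes after Grimme, 1 M) above the complex of the two partners at ωB97M-V/def2-TZVP//B3LYP-D3(BJ)/def2-SVP in the gas phase.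

And where does the step lead? The path shows a reaction energy of -63.3 kcal/mol in electronic energy between the minima at the two ends of the path at B3LYP-D3(BJ)/def2-SVP in the gas phase. The step has a reaction energy of -75.4 kcal/mol in electronic energy between the minima at the two ends of the path at ωB97M-V/def2-TZVP//B3LYP-D3(BJ)/def2-SVP in the gas phase.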